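`Cc1cccc[n:3]1.C[CH2:5][Br:6]`

The bonds at stake are N3-C5 and C5-Br6, in the step drawn as `Cc1cccc[n:3]1.C[CH2:5][Br:6]>>Cc1cccc[n+:3]1[CH2:5]C.[Br-:6]`. N3-C5 forms and C5-Br6 breaks.

The step drawn here, read from left to right, is a Menshutkin-type alkylation of an azine at nitrogen by an alkyl halide.

What do the structures show around these atoms? The ring has six members, one of them nitrogen, and a methyl group stands on the ring carbon next to that nitrogen. C5 is the methylene carbon of the ethyl group, bonded to Br6 on the left and to N3 on the right. Both partners on the left are neutral. The right side holds a cation, with the formal positive charge on N3, and a bromide anion.

How much energy does the passage of C5 from Br6 to N3 take, and how does that number depend on the kind of energy quoted? One and the same saddle point stands behind every number that comes now.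

Energies are given in electronic energy at ωB97M-V/def2-TZVP//B3LYP-D3(BJ)/ma-def2-SVP (with p functions on hydrogen) in a conductor-like polarizable continuum model of acetonitrile, unless something else is named, and a barrier is counted from the complex of the two partners; the geometries were optimised in that medium too. The saddle point carries a 19.7 kcal/mol barrier in electronic energy above the complex of the two partners at ωB97M-V/def2-TZVP//B3LYP-D3(BJ)/ma-def2-SVP (with p functions on hydrogen) in a conductor-like polarizable continuum model of acetonitrile.

Does the zero-point energy move that number? Going from electronic energy to electronic energy with zero-point energy at B3LYP-D3(BJ)/ma-def2-SVP (with p functions on hydrogen) in a conductor-like polarizable continuum model of acetonitrile moves the barrier, counted from the complex of the two partners, by 0.1 kcal/mol, which counts as about the same. The saddle point then carries a 19.6 kcal/mol barrier in electronic energy with zero-point energy above the complex of the two partners at ωB97M-V/def2-TZVP//B3LYP-D3(BJ)/ma-def2-SVP (with p functions on hydrogen) in a conductor-like polarizable continuum model of acetonitrile.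

What does enthalpy make of it? Going from electronic energy to enthalpy at B3LYP-D3(BJ)/ma-def2-SVP (with p functions on hydrogen) in a conductor-like polarizable continuum model of acetonitrile moves the barrier, counted from the complex of the two partners, by 0.6 kcal/mol, which counts as about the same. The calculation arrives at a 19.1 kcal/mol barrier in enthalpy above the complex of the two partners at ωB97M-V/def2-TZVP//B3LYP-D3(BJ)/ma-def2-SVP (with p functions on hydrogen) in a conductor-like polarizable continuum model of acetonitrile.

Where does free energy place the saddle point? Going from electronic energy to free energy (harmonic, 1 atm) at B3LYP-D3(BJ)/ma-def2-SVP (with p functions on hydrogen) in a conductor-like polarizable continuum model of acetonitrile raises the barrier, counted from the complex of the two partners, by 2.1 kcal/mol. The harmonic treatment yields a 21.8 kcal/mol barrier in free energy (harmonic, 1 atm) above the complex of the two partners at ωB97M-V/def2-TZVP//B3LYP-D3(BJ)/ma-def2-SVP (with p functions on hydrogen) in a conductor-like polarizable continuum model of acetonitrile.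

What happens once the low modes are treated differently? Going from electronic energy to free energy (low modes after Grimme, 1 atm) at B3LYP-D3(BJ)/ma-def2-SVP (with p functions on hydrogen) in a conductor-like polarizable continuum model of acetonitrile moves the barrier, counted from the complex of the two partners, by 0.8 kcal/mol, which counts as about the same. This treatment yields a 20.5 kcal/mol barrier in free energy (low modes after Grimme, 1 atm) above the complex of the two partners at ωB97M-V/def2-TZVP//B3LYP-D3(BJ)/ma-def2-SVP (with p functions on hydrogen) in a conductor-like polarizable continuum model of acetonitrile.

And what of the standard state? The standard state of a dissolved species is the reference concentration or pressure at which its free energy is quoted. With the molar reference, the harmonic treatment gives a 21.8 kcal/mol barrier in free energy (harmonic, 1 M) above the complex of the two partners at ωB97M-V/def2-TZVP//B3LYP-D3(BJ)/ma-def2-SVP (with p functions on hydrogen) in a conductor-like polarizable continuum model of acetonitrile. With that same reference, the treatment after Grimme gives a 20.5 kcal/mol barrier in free energy (low modes after Grimme, 1 M) above the complex of the two partners at ωB97M-V/def2-TZVP//B3LYP-D3(BJ)/ma-def2-SVP (with p functions on hydrogen) in a conductor-like polarizable continuum model of acetonitrile.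

Where does the step lead? The step has a -21.6 kcal/mol reaction energy in electronic energy between the minima at the two ends of the path at ωB97M-V/def2-TZVP//B3LYP-D3(BJ)/ma-def2-SVP (with p functions on hydrogen) in a conductor-like polarizable continuum model of acetonitrile. The path shows a -24.8 kcal/mol reaction energy in electronic energy between the minima at the two ends of the path at B3LYP-D3(BJ)/ma-def2-SVP (with p functions on hydrogen) in a conductor-like polarizable continuum model of acetonitrile.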